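`C[C@@:1]1([CH:4]=O)[CH:2]=[CH:6][CH:7]=[C:8]1Cl>>C[C:1]1=[C:8](Cl)[CH:7]=[CH:6][C@H:2]1[CH:4]=O`

`C[C@:1]1([CH:4]=O)[CH:2]=[CH:6][CH:7]=[C:8]1C=O>>C[C:1]1=[C:8](C=O)[CH:7]=[CH:6][C@@H:2]1[CH:4]=O`

The two reactions shown share their class: either one, taken from left to right as drawn, is a [1,5]-sigmatropic shift of an acyl group around a cyclopentadiene ring.

The chloro member and the formyl member share one five-membered carbon ring, made up of C1, C2, C6, C7 and C8, and the same labelled atoms carry the same bond changes in each. On the left-hand side of either reaction, C1 is the saturated ring atom: it bears a methyl group and the formyl group whose carbon is C4, and the ring double bonds are C2-C6 and C7-C8. On the right-hand side, C2 is the saturated ring atom, bearing that formyl group and a hydrogen. C4-C2 forms. C4-C1 breaks. C1-C8 rises to a double bond. C6-C7 rises to a double bond. C2-C6 drops to a single bond. C7-C8 drops to a single bond. The one group that is changed stands on C8: a chlorine atom in the chloro member, a second formyl group in the formyl member. C8 is itself an atom of C1-C8 and C7-C8. On both sides it is bonded to C1, the atom that holds C4 on the left-hand side, and it lies two ring bonds from C2, the atom that holds C4 on the right-hand side.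

Lower means further towards the negative; at 1.0 kcal/mol or less apart, two reaction energies are too close to call; the structures of reactants and products were optimised once, in the gas phase, and both media use them; a reaction energy is, for both members, the difference between the reactant and the product, each at its lowest located minimum, left-hand side subtracted from right-hand side; what is compared throughout is the electronic reaction energy at B3LYP-D3(BJ)/def2-SVP. In the gas phase the chloro member shows a reaction energy of -1.4 kcal/mol, the formyl member one of 1.7 kcal/mol; the difference comes to 3.1 kcal/mol, and the lower value belongs to the chloro member. Taken in a conductor-like polarizable continuum model of acetonitrile, the reaction energy is -1.7 kcal/mol in the chloro member's case and 1.5 kcal/mol in the formyl member's; the chloro member's reaction energy is the lower of the two, by 3.2 kcal/mol. The formyl member's reaction energy less the chloro member's equals the energy of an exchange on paper, in which the formyl member's reaction runs forwards and the chloro member's backwards. Putting the conductor-like model of acetonitrile in place of the gas phase shifts the chloro member's reaction energy by -0.3 kcal/mol and the formyl member's by -0.2 kcal/mol; the difference reads +3.1 kcal/mol in the gas phase and +3.2 kcal/mol in the conductor-like model of acetonitrile and so changes by 0.1 kcal/mol. From 121 reactions of this class 126 pairs were formed and counted: a pair's difference changes by a median of 0.2 kcal/mol, against 0.3 kcal/mol for a reaction energy alone, both as sizes; in eight pairs out of ten the change is 0.6 kcal/mol or less; a lower member is named in the gas phase in 60 pairs; in the conductor-like model of acetonitrile that member stays lower in 53, gives way in none, and the call is too close in 7; that count includes this pair. Given a further pair from this class, the difference in the conductor-like model of acetonitrile can be put equal to the one in the gas phase, a rule that is off by 0.6 kcal/mol or less eight times out of ten; the lower member stays the lower in 53 of 60 pairs that can be ranked; the 0.2 kcal/mol of a difference compares with 0.3 kcal/mol for a reaction energy on its own: larger, though not double; what is measured is the change of medium, not the error of the continuum model. Held against that rule, this pair's difference changes by 0.1 kcal/mol, within the rule's 0.6 kcal/mol; and the chloro member keeps the lower reaction energy from the gas phase to the conductor-like model of acetonitrile.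

How often such an estimate holds was counted on some computed cases of the class; for further cases it may hold less often.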